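What does "the barrier" mean for `C[C:3]1=[CH:6][CH:8]=[CH:5]C1.C1COC([CH:4]=[O:7])O1>>C[C@@:3]12C[C@@H:5]([CH:8]=[CH:6]1)[C@H:4](C1OCCO1)[O:7]2`?

Begin with the bonds: C5-C4 and C3-O7 form. C4-O7 drops to a single bond, C5-C8 drops to a single bond, C6-C3 drops to a single bond, and C8-C6 rises to a double bond. At the transition state the reacting atoms form a ring of six atoms, and its shape is exo. The step drawn here, read from left to right, is a hetero-Diels-Alder reaction of a diene with a heterodienophile. How high is the saddle point, in which kind of energy, and counted from where?

Take a convention to start with. Energies are given in electronic energy at ωB97M-V/def2-TZVP//B3LYP-D3(BJ)/def2-SVP in the gas phase and a barrier is counted from the separated molecules, unless something else is named. For this step the calculation has an 11.7 kcal/mol barrier in electronic energy above the separated molecules at ωB97M-V/def2-TZVP//B3LYP-D3(BJ)/def2-SVP in the gas phase. That is one correct answer, and the same saddle point carries several others.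

Walk through the kinds of energy, one at a time. Zero-point energy brings a 14.0 kcal/mol barrier in electronic energy with zero-point energy above the separated molecules at ωB97M-V/def2-TZVP//B3LYP-D3(BJ)/def2-SVP in the gas phase. Enthalpy brings a 13.1 kcal/mol barrier in enthalpy above the separated molecules at ωB97M-V/def2-TZVP//B3LYP-D3(BJ)/def2-SVP in the gas phase. Free energy in the harmonic treatment comes out as a 27.7 kcal/mol barrier in free energy (harmonic, 1 atm) above the separated molecules at ωB97M-V/def2-TZVP//B3LYP-D3(BJ)/def2-SVP in the gas phase.

The soft vibrations can be handled differently. The treatment of low modes after Grimme gives each vibration an entropy between that of a harmonic oscillator and that of a free rotor, the softer the vibration the closer to the rotor, while zero-point energy and enthalpy stay harmonic. With that treatment the step has a 28.0 kcal/mol barrier in free energy (low modes after Grimme, 1 atm) above the separated molecules at ωB97M-V/def2-TZVP//B3LYP-D3(BJ)/def2-SVP in the gas phase.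

The standard state is the last setting to vary. The harmonic treatment then comes to a 25.8 kcal/mol barrier in free energy (harmonic, 1 M) above the separated molecules at ωB97M-V/def2-TZVP//B3LYP-D3(BJ)/def2-SVP in the gas phase. The treatment after Grimme comes to a 26.1 kcal/mol barrier in free energy (low modes after Grimme, 1 M) above the separated molecules at ωB97M-V/def2-TZVP//B3LYP-D3(BJ)/def2-SVP in the gas phase.

Now the starting point of the count. For the two partners the calculation puts an 18.1 kcal/mol barrier in electronic energy above the complex of the two partners at ωB97M-V/def2-TZVP//B3LYP-D3(BJ)/def2-SVP in the gas phase. How far apart do the two zeros lie? Counted from the complex of the two partners the barrier in electronic energy at B3LYP-D3(BJ)/def2-SVP in the gas phase is 8.7 kcal/mol higher than counted from the separated molecules. Keep basis-set superposition in mind: with a double-zeta basis, partners that sit close use each other's basis functions, so the complex and the saddle point both come out a few kcal/mol too low relative to the separated molecules.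

Where does the step lead? The path ends with a reaction energy that comes to -12.7 kcal/mol in electronic energy between the minima at the two ends of the path at ωB97M-V/def2-TZVP//B3LYP-D3(BJ)/def2-SVP in the gas phase. It also carries a reaction energy that comes to -8.6 kcal/mol in electronic energy between the minima at the two ends of the path at B3LYP-D3(BJ)/def2-SVP in the gas phase.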